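Start with the two molecules as drawn. In `[CH:6]#[N+:7][CH2-:4]` the central N7 carries a formal positive charge and joins a methine carbon, C6, to a methylene carbon, C4, which carries the formal negative charge. In `CC(=O)N(C)[C:9](C)=[CH2:3]` the alkene runs from the unsubstituted methylene C3 to C9, and C9 bears a methyl group and the nitrogen of an N-methylacetamide group.

Which bonds must change to reach `CC(=O)N(C)[C@@:9]1(C)[CH2:4][N:7]=[CH:6][CH2:3]1`? C6-C3 forms and C4-C9 forms, so a five-membered ring closes in the product. C3-C9 drops to a single bond, and C6-N7 drops from a triple to a double bond. C9 ends up as a ring carbon with four different neighbours, still holding its methyl group and the amide nitrogen.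

From where are the energies counted, and at which level were the structures found? All geometries, the saddle point and the minima on both sides, come from one optimisation level, and every other level named below is a single point on them: barriers are counted from the separated molecules; unless something else is named they are given in electronic energy, in the gas phase, at B3LYP-D3(BJ)/def2-SVP.

What does a change of level do to the height of this one saddle point? Take the hybrid nearest in name, with the basis set kept: set against B3LYP-D3(BJ)/def2-SVP, PBE0-D3(BJ)/def2-SVP//B3LYP-D3(BJ)/def2-SVP moves the barrier, counted from the separated molecules, by 1.0 kcal/mol, which counts as about the same, both in electronic energy in the gas phase.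

What of the two levels that share the next family name? With the first of the two basis sets, set against B3LYP-D3(BJ)/def2-SVP, M06-2X/6-31G(d)//B3LYP-D3(BJ)/def2-SVP moves the barrier, counted from the separated molecules, by 0.6 kcal/mol, which counts as about the same, both in electronic energy in the gas phase. With the second, set against B3LYP-D3(BJ)/def2-SVP, M06-2X/6-311+G(d,p)//B3LYP-D3(BJ)/def2-SVP raises the barrier, counted from the separated molecules, by 1.4 kcal/mol, both in electronic energy in the gas phase.

There remains the range-separated pair. On the basis set of the optimisation, set against B3LYP-D3(BJ)/def2-SVP, ωB97X-D/def2-SVP//B3LYP-D3(BJ)/def2-SVP raises the barrier, counted from the separated molecules, by 3.1 kcal/mol, both in electronic energy in the gas phase. On the triple-zeta basis set, set against B3LYP-D3(BJ)/def2-SVP, ωB97X-D/def2-TZVP//B3LYP-D3(BJ)/def2-SVP raises the barrier, counted from the separated molecules, by 5.3 kcal/mol, both in electronic energy in the gas phase.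

How high, then, is the barrier itself at each level? The optimisation level yields a 7.8 kcal/mol barrier in electronic energy above the separated molecules at B3LYP-D3(BJ)/def2-SVP in the gas phase. The single point that comes next in the order has a 6.9 kcal/mol barrier in electronic energy above the separated molecules at PBE0-D3(BJ)/def2-SVP//B3LYP-D3(BJ)/def2-SVP in the gas phase. The following pair brings a 7.3 kcal/mol barrier in electronic energy above the separated molecules at M06-2X/6-31G(d)//B3LYP-D3(BJ)/def2-SVP in the gas phase, and then a 9.3 kcal/mol barrier in electronic energy above the separated molecules at M06-2X/6-311+G(d,p)//B3LYP-D3(BJ)/def2-SVP in the gas phase. The remaining pair shows an 11.0 kcal/mol barrier in electronic energy above the separated molecules at ωB97X-D/def2-SVP//B3LYP-D3(BJ)/def2-SVP in the gas phase, and then a 13.1 kcal/mol barrier in electronic energy above the separated molecules at ωB97X-D/def2-TZVP//B3LYP-D3(BJ)/def2-SVP in the gas phase.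

How does the ring product stand against the two separate reactants? For the optimisation level the calculation finds a reaction energy in electronic energy between the separate, relaxed molecules of the two sides at B3LYP-D3(BJ)/def2-SVP in the gas phase that comes to -65.7 kcal/mol. The next single point has a reaction energy in electronic energy between the separate, relaxed molecules of the two sides at PBE0-D3(BJ)/def2-SVP//B3LYP-D3(BJ)/def2-SVP in the gas phase that comes to -75.5 kcal/mol. Then come a reaction energy in electronic energy between the separate, relaxed molecules of the two sides at M06-2X/6-31G(d)//B3LYP-D3(BJ)/def2-SVP in the gas phase that comes to -77.1 kcal/mol and a reaction energy in electronic energy between the separate, relaxed molecules of the two sides at M06-2X/6-311+G(d,p)//B3LYP-D3(BJ)/def2-SVP in the gas phase that comes to -72.2 kcal/mol. The list closes with a reaction energy in electronic energy between the separate, relaxed molecules of the two sides at ωB97X-D/def2-SVP//B3LYP-D3(BJ)/def2-SVP in the gas phase that comes to -74.6 kcal/mol and a reaction energy in electronic energy between the separate, relaxed molecules of the two sides at ωB97X-D/def2-TZVP//B3LYP-D3(BJ)/def2-SVP in the gas phase that comes to -70.3 kcal/mol.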